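`C/[N+:3]([CH2-:8])=[CH:9]/[C:7](C)=[O:5].CCO[C:1]#[CH:2]>>CCO[C:1]1=[CH:2][CH2:8][N:3](C)[C@@H:9]1[C:7](C)=[O:5]`

`C/[N+:3]([CH2-:8])=[CH:9]/[C:7](C)=[O:5].CO[C:1]#[CH:2]>>CO[C:1]1=[CH:2][CH2:8][N:3](C)[C@H:9]1[C:7](C)=[O:5]`

The pair shown is made of two reactions of a single class: each time, from left to right as drawn, a 1,3-dipolar cycloaddition of an azomethine ylide to an alkyne.

The two reactions differ in one group on C1: an ethoxy group in the ethoxy member, a methoxy group in the methoxy member. On the left-hand side of each stand two separate molecules. One, the same in both members, is the azomethine ylide, an open chain in which N3 carries a positive formal charge, a methyl group and the methylene carbon C8 with its negative formal charge, and is double-bonded to C9, which bears an acetyl group through C7. The other is a terminal alkyne, with C2 as its end bearing hydrogen and C1 as the carbon bearing the group. On the right-hand side of each stands one molecule, a neutral five-membered ring of C1, C2, C8, N3 and C9. It has two bonds that the left-hand side lacks: C9-C1 and C8-C2. The triple bond C1-C2 is gone, and a double bond stands between these atoms. The double bond at N3 is a single bond on the right-hand side, and both formal charges are gone. The changed group sits on each side on C1 itself, an atom whose bonds change: its oxygen is bonded directly to C1, the alkyne carbon on the left-hand side and the ring carbon joined to C9 on the right-hand side. The alkyl part of the group lies further off, beyond that oxygen.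

A reaction energy is, for both members, the difference between the separate, relaxed molecules of the two sides, left-hand side subtracted from right-hand side; only the level changes; the reaction energies stay electronic and in the gas phase; the structures of reactants and products were optimised once, at B3LYP-D3(BJ)/def2-SVP, and both levels use them; reaction energies are ranked with their signs, the more negative being the lower, and not ranked at 1.0 kcal/mol or less apart. At M06-2X/def2-TZVP the reaction energy of the ethoxy member is -75.8 kcal/mol and that of the methoxy member -74.5 kcal/mol; the ethoxy member's reaction energy is the lower of the two, by 1.3 kcal/mol. The ethoxy member's reaction energy at ωB97M-V/def2-TZVP amounts to -81.5 kcal/mol, the methoxy member's to -79.6 kcal/mol: the ethoxy member is lower in reaction energy by 1.9 kcal/mol. Run the methoxy member's reaction forwards and the ethoxy member's backwards, on paper: the energy of that exchange is the methoxy member's reaction energy less the ethoxy member's. Putting ωB97M-V/def2-TZVP in place of M06-2X/def2-TZVP shifts the ethoxy member's reaction energy by -5.7 kcal/mol and the methoxy member's by -5.1 kcal/mol; that takes the difference from +1.3 kcal/mol to +1.9 kcal/mol: a change of 0.6 kcal/mol. From 582 reactions of this class 876 pairs were formed and counted: signs aside, the median is 5.6 kcal/mol for a reaction energy's shift and 0.4 kcal/mol for a difference's change, and 0.9 kcal/mol bounds the change in eight pairs out of ten; a lower member can be named at M06-2X/def2-TZVP in 762 pairs: at ωB97M-V/def2-TZVP the same member is lower in 750, the other in none, and the call is too close in 12; this pair is one of the pairs counted for the class. For a pair of the class that was not counted, take the difference as it stands at M06-2X/def2-TZVP and use that value at ωB97M-V/def2-TZVP: eight pairs out of ten stay within 0.9 kcal/mol; of the 762 ranked pairs the ranking survives in 750; single reaction energies are shifted at least twice as much, 5.6 kcal/mol against 0.4 kcal/mol in the median; agreement between the two settings is counted; the accuracy of either level is a separate matter. This pair's own difference changes by 0.6 kcal/mol between the two settings, within the rule's 0.9 kcal/mol; at M06-2X/def2-TZVP as at ωB97M-V/def2-TZVP, the lower reaction energy belongs to the ethoxy member.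

How often such an estimate holds was counted on some computed cases of the class; for further cases it may hold less often.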